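In `O=[N+]([O-])c1ccc([C@H:4]2[CH:6]=[CH:8][S:5]2)cc1>>O=[N+]([O-])c1ccc(/[CH:4]=[CH:6]/[CH:8]=[S:5])cc1`, S5-C4 breaks, C6-C4 rises to a double bond, C8-C6 drops to a single bond and S5-C8 rises to a double bond. As drawn, from left to right, this step is a four-electron ring opening of a 2H-thiete.

The starting material is a four-membered ring of three carbons and one sulfur, with one carbon-carbon double bond in it. C4 is the saturated ring carbon and a stereocentre as drawn; it carries a para-nitrophenyl group and one hydrogen, and its ring partners are S5 and C6. C6 and C8 are the two alkene carbons, each with one hydrogen, and S5 is a divalent sulfur joining C8 to C4.

The product is an open chain, an unsaturated thioaldehyde. The para-nitrophenyl group stands at one end, on C4, and the sulfur S5 at the other, on C8. C4 is now an alkene carbon, so the stereocentre of the starting material is gone. The double bond between C4 and C6 is drawn E, with the aryl ring and C8 on opposite sides. C8 has become the thioaldehyde carbon, and S5, which had two carbon neighbours, ends with one.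

The level is B3LYP-D3(BJ)/def2-SVP in the gas phase, for geometries and harmonic frequencies too; throughout this class one molecule becomes another; the two reaction energies told here are taken between the reactant and the product, each at its lowest located minimum, as the product side's energy less the reactant side's; 298.15 K, every species an ideal gas at 1 atm; the entropy term means minus the temperature times the entropy of the product side less that of the reactant side, so lost entropy shows as a plus. For this step the calculation gives a reaction energy of -13.4 kcal/mol in electronic energy and of -13.9 kcal/mol in free energy: its correction is -0.5 kcal/mol. -0.9 kcal/mol is the entropy term by itself: with the count of molecules unchanged, translation carries over and rotation nearly so; the rest of the correction, +0.4 kcal/mol, is zero-point energy and thermal enthalpy. For the 17,607 computed steps of whatever class in which one molecule becomes another, the largest with 26 non-hydrogen atoms, +0.1 kcal/mol is the median correction, and from -1.6 kcal/mol to +3.1 kcal/mol lie four in five; a step of an unknown class can go by the rule by the count of molecules: its electronic reaction energy alone, with a margin of 3.0 kcal/mol. Narrowed to this class (106 counted steps) the median correction is -1.0 kcal/mol and four in five fall between -1.6 kcal/mol and -0.2 kcal/mol; this step lies inside that range. To estimate the reaction energy in free energy of a further step of this class, take 1.0 kcal/mol off its electronic reaction energy and allow a margin of 0.8 kcal/mol, that range's farthest reach from its median, which covers at least four in five of the counted steps; the two margins come from how far the corrections scatter; the error of the level itself is in neither; a class whose margin is over half of its median (0.8 kcal/mol on 1.0 kcal/mol) settles the correction's sign in four cases of five and leaves its size between -1.6 kcal/mol and -0.2 kcal/mol: the sign carries over, the amount does not. This step by the count of molecules: -13.4 kcal/mol unchanged, against -13.9 kcal/mol from the calculation, a gap of 0.5 kcal/mol, inside the count's margin of 3.0 kcal/mol. By the class's median, -13.4 kcal/mol less 1.0 kcal/mol, the estimate for this step is -14.4 kcal/mol: a gap of 0.5 kcal/mol to the computed -13.9 kcal/mol, inside the class's margin of 0.8 kcal/mol; the two estimates are equally close. B3LYP-D3(BJ)/def2-SVP puts this step's electronic reaction energy too low: on the same geometries ωB97M-V/def2-TZVP gives -5.8 kcal/mol.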